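Let me read the drawing. One partner is `[N-]=[N+]=Nc1ccc(C(F)(F)F)cc1`, the other is `CS(=O)(=O)C#N`, and the reaction as drawn is `FC(F)(F)c1ccc([N:6]=[N+:2]=[N-:1])cc1.CS(=O)(=O)[C:5]#[N:3]>>CS(=O)(=O)[c:5]1[n:6](-c2ccc(C(F)(F)F)cc2)[n:2][n:1][n:3]1`. The chain runs N6, N2, N1, with the 4-(trifluoromethyl)phenyl group on N6. N2 carries the formal positive charge and N1 the formal negative one. In the other partner, C5 carries the sulfonyl group and is triple-bonded to N3. Two bonds form: N6-C5 and N1-N3. These two new bonds join the ends of the chain to the cyano group, so a ring closes.

Now the second member. Its partner is `C[N:6]=[N+:2]=[N-:1]`, with a methyl group on N6. That is the one change. It stands directly on an atom that gains a bond, and N1 lies two atoms away along the chain. The sulfonyl partner stays as drawn.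

So I have questions. How high is each barrier? Does the group on N6 touch N6-C5 alone, or N1-N3 as well? How evenly do the two bonds form? Where does each step end?

I need energies now. Unless something else is named, an energy here is an electronic energy at ωB97M-V/def2-TZVP on geometries from B3LYP-D3(BJ)/def2-SVP in the gas phase, and a barrier is counted from the separated molecules. In the calculation, going from the methyl member to the 4-(trifluoromethyl)phenyl member raises the barrier in electronic energy above the separated molecules at ωB97M-V/def2-TZVP//B3LYP-D3(BJ)/def2-SVP in the gas phase by 3.7 kcal/mol, from 14.1 kcal/mol to 17.8 kcal/mol. The geometries come with barriers of their own: the barrier in electronic energy above the separated molecules at B3LYP-D3(BJ)/def2-SVP in the gas phase for the 4-(trifluoromethyl)phenyl member, 9.8 kcal/mol, is higher than that for the methyl member, 6.2 kcal/mol.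

Now I look at each saddle point, one bond at a time. I start with N6-C5, the bond on the atom that carries the group. The methyl member has an N6-C5 distance of 1.85 Å at the transition state of the methyl member, and the 4-(trifluoromethyl)phenyl member has an N6-C5 distance of 1.88 Å at the transition state of the 4-(trifluoromethyl)phenyl member.

Then N1-N3, at the other end of the chain. The optimised structures give this: N1-N3 at the transition state of the methyl member, 2.35 Å, is longer than that bond at the transition state of the 4-(trifluoromethyl)phenyl member, 2.19 Å.

How far have the two new bonds come? By bond order is meant the Wiberg bond order in the IAO basis, at B3LYP-D3(BJ)/def2-SVP. The mean share of their change in bond order that the two forming bonds have made at the transition state of the methyl member, 26%, and that at the transition state of the 4-(trifluoromethyl)phenyl member, 29%, are about the same. I note the position on the path as well: the transition state is early in both members.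

How evenly do they form? The synchronicity at the transition state of the 4-(trifluoromethyl)phenyl member, 0.80, is larger than that at the transition state of the methyl member, 0.70.

Where does each step end? The reaction energy in electronic energy between the separate, relaxed molecules of the two sides at ωB97M-V/def2-TZVP//B3LYP-D3(BJ)/def2-SVP in the gas phase for the 4-(trifluoromethyl)phenyl member, -36.5 kcal/mol, is higher than that for the methyl member, -43.4 kcal/mol.

One question remains. Does the N1-N3 distance at the transition state go along with the barrier in this pair?

In this pair the lower barrier in electronic energy above the separated molecules at ωB97M-V/def2-TZVP//B3LYP-D3(BJ)/def2-SVP in the gas phase goes with the longer N1-N3 distance at the transition state.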